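The first thought on seeing these structures goes to a chain of three nitrogens on a nitrated benzene ring, a carbon-carbon triple bond beside it, and the way the two could join: `O=[N+]([O-])c1cccc([N:4]=[N+:5]=[N-:8])c1.C[C:9]#[CH:6]>>C[c:9]1[n:4](-c2cccc([N+](=O)[O-])c2)[n:5][n:8][cH:6]1`.

As drawn, from left to right, this step is a 1,3-dipolar cycloaddition of an azide to an alkyne.

Partner A is `[N-:8]=[N+:5]=[N:4]c1cccc([N+](=O)[O-])c1`, which bears N4, N5 and N8, and partner B is `[CH:6]#[C:9]C`, which bears C6 and C9. N4 carries the nitrated aryl ring, and C9 carries the methyl group. Two bonds form, N4-C9 and N8-C6, and a five-membered ring closes, with N5 lying between N4 and N8. In the product the aryl ring and the methyl group stand on neighbouring ring atoms.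

The forecaster reasoned that the nitro group would draw electron density from the aryl ring and from the azide. That pull should make the azide a slightly better electron acceptor and should trim the barrier a little. The methyl group on the alkyne was thought to donate only weakly. The forecaster concluded that the step should stay a fairly demanding thermal addition with no strong electronic bias. The forecaster argued that the aryl group on N4 and the methyl group on C9 would meet at the very bond being formed. It expected N4-C9 to be the longer of the two forming bonds at the transition state. The forecaster pictured both bonds as still long and the ring as still open. It concluded that the transition state would be central.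

The calculation starts with the overall form of the path: the path runs in one stage. Attention then turns to the geometry of the saddle point. The optimised structure has an N4-C9 distance of 2.33 Å at the transition state, and the forecast of 2.30 Å for N4-C9 was 0.03 Å too short, which counts as a hit. The second new contact comes at an N8-C6 distance of 2.05 Å. The forecast of 2.15 Å for N8-C6 was 0.10 Å too long, which counts as a hit. Once the ring has closed, the computed structure has an N4-C9 distance of 1.37 Å at the product end of the path and an N8-C6 distance of 1.36 Å.

Distances alone leave open how much bonding exists at the saddle point, and electronic measures address that question. Here, by bond order is meant the Wiberg bond order in the IAO basis, by charge the IAO charge, at B3LYP-D3(BJ)/def2-SVP. Among the bonds of the two partners, the saddle point carries an N4-N5 bond order of 1.41 at the transition state, an N5-N8 bond order of 2.09 and a C9-C6 bond order of 2.51. For the two new bonds, the bond order of N4-C9 at the transition state, 0.22, is smaller than that of N8-C6, 0.36. Set against the whole path, N4-C9 stands at 18% of its change in bond order at the transition state, and N8-C6 stands at 27% of its change in bond order. On average the two forming bonds stand at 23% of their change in bond order, and the calculation assigns a synchronicity of 0.81 at the transition state. The blind forecast that the transition state would be central does not hold: the saddle point is early.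

The energetic side of the case needs a convention. Throughout, unless something else is named, an energy here is a free energy (harmonic, 1 atm) at ωB97M-V/def2-TZVP on geometries from B3LYP-D3(BJ)/def2-SVP in the gas phase, and a barrier is counted from the complex of the two partners. Orbital energies name their own level and stand apart from that convention. The calculation places the HOMO of partner A at -7.0 eV at B3LYP-D3(BJ)/def2-SVP and the LUMO of partner A at -2.8 eV at B3LYP-D3(BJ)/def2-SVP. For the alkyne partner it places the HOMO of partner B at -7.3 eV at B3LYP-D3(BJ)/def2-SVP and the LUMO of partner B at 1.3 eV at B3LYP-D3(BJ)/def2-SVP. Pairing these frontier orbitals across the two partners, the gap from the HOMO of partner B to the LUMO of partner A at B3LYP-D3(BJ)/def2-SVP, 4.6 eV, is smaller than the gap from the HOMO of partner A to the LUMO of partner B at B3LYP-D3(BJ)/def2-SVP, 8.3 eV. At the saddle point, partner A has taken up 0.11 e of charge at the transition state, and partner B has given up 0.11 e of charge at the transition state.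

Across the whole path, the computed step has a -57.6 kcal/mol reaction energy in free energy (harmonic, 1 atm) between the minima at the two ends of the path at ωB97M-V/def2-TZVP//B3LYP-D3(BJ)/def2-SVP in the gas phase. How high is the climb to the saddle point? With the saddle point and the minima on both sides kept as optimised at B3LYP-D3(BJ)/def2-SVP, the barrier in free energy (harmonic, 1 atm) above the complex of the two partners in the gas phase comes to 21.0 kcal/mol at B3LYP-D3(BJ)/def2-SVP, 27.7 kcal/mol at M06-2X/6-311+G(d,p), 25.2 kcal/mol at M06-2X/6-31G(d), 20.8 kcal/mol at PBE0-D3(BJ)/def2-SVP and 26.2 kcal/mol at ωB97M-V/def2-TZVP. The blind forecast of 30.0 kcal/mol for the barrier in free energy (harmonic, 1 atm) above the complex of the two partners at ωB97M-V/def2-TZVP//B3LYP-D3(BJ)/def2-SVP in the gas phase was 3.8 kcal/mol too high.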